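`C[Si](C)(C)[N:3]=[N+:5]=[N-:9].N#C[C:7]#[C:8]C#N>>C[Si](C)(C)[n:3]1[n:5][n:9][c:8](C#N)[c:7]1C#N`

`N#Cc1cccc([N:3]=[N+:5]=[N-:9])c1.N#C[C:7]#[C:8]C#N>>N#Cc1cccc(-[n:3]2[n:5][n:9][c:8](C#N)[c:7]2C#N)c1`

The pair shown is made of two reactions of a single class: each time, from left to right as drawn, a 1,3-dipolar cycloaddition of an azide to an alkyne.

One thing differs between the two drawings: the group on N3, which is trimethylsilyl in the trimethylsilyl member and 3-cyanophenyl in the 3-cyanophenyl member. On the left-hand side of each reaction stand two molecules. One is the azide, a chain of three nitrogens, N3, N5 and N9, with a formal plus charge on N5 and a formal minus charge on N9. The other, the same molecule in both members, is an alkyne whose two triple-bonded carbons, C7 and C8, each carry a cyano group. On the right-hand side stands one neutral molecule, a triazole: a ring of five atoms, with N3, N5, N9, C8 and C7 in that order around it. Two new bonds close the ring, N3-C7 and N9-C8, and the two formal charges are gone. C7-C8 is drawn as a triple bond on the left and as a ring bond on the right; N3-N5 and N5-N9 are each drawn as a double bond on the left and as a ring bond on the right. The changed group sits directly on N3 on both sides, on an atom that takes one of the new bonds. Silicon is the atom bonded to N3 in the trimethylsilyl member, a carbon of the benzene ring in the 3-cyanophenyl member. The cyano group of that benzene ring stands further off, two ring bonds away from the carbon bonded to N3.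

Right-hand side less left-hand side, taken between the separate, relaxed molecules of the two sides: that is either member's reaction energy; the structures of reactants and products were optimised once, at B3LYP-D3(BJ)/def2-SVP, and both levels use them; lower means more negative or less positive, and a lower member is named only where the two differ by more than 1.0 kcal/mol; gas phase and electronic energy are common to the four reaction energies.

The trimethylsilyl member has a reaction energy of -65.4 kcal/mol at B3LYP-D3(BJ)/def2-SVP, the 3-cyanophenyl member one of -63.2 kcal/mol: the trimethylsilyl member is lower in reaction energy by 2.2 kcal/mol.

At B3LYP-D3(BJ)/def2-TZVP the reaction energy of the trimethylsilyl member is -58.7 kcal/mol and that of the 3-cyanophenyl member -57.4 kcal/mol; the trimethylsilyl member's reaction energy is the lower of the two, by 1.3 kcal/mol.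

On paper, the 3-cyanophenyl member's reaction forwards and the trimethylsilyl member's backwards add up to an exchange, whose energy is the 3-cyanophenyl member's reaction energy less the trimethylsilyl member's.

On going from B3LYP-D3(BJ)/def2-SVP to B3LYP-D3(BJ)/def2-TZVP the reaction energy of the trimethylsilyl member shifts by +6.7 kcal/mol, the one of the 3-cyanophenyl member by +5.8 kcal/mol; that takes the difference from +2.2 kcal/mol to +1.3 kcal/mol: a change of 0.9 kcal/mol.

In this class, where 697 pairs of 504 reactions are counted, signs aside, the median is 8.3 kcal/mol for a reaction energy's shift and 0.5 kcal/mol for a difference's change, and 0.9 kcal/mol bounds the change in eight pairs out of ten; for the 438 pairs that can be ranked at B3LYP-D3(BJ)/def2-SVP, the ranking at B3LYP-D3(BJ)/def2-TZVP is the same in 390, reversed in none and too close to call in 48; this pair is one of the pairs counted for the class.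

On a further pair from this class, the difference at B3LYP-D3(BJ)/def2-SVP is kept as the estimate at B3LYP-D3(BJ)/def2-TZVP, with 0.9 kcal/mol either way covering eight cases out of ten; the ranking is kept in 390 of 438 ranked pairs; a difference changes by 0.5 kcal/mol in the median, a reaction energy on its own shifts by 8.3 kcal/mol: at least twice as much; the 0.9 kcal/mol reflects how the differences scatter, not how accurate either level is.

Carried over unchanged, this pair's difference would be off by 0.9 kcal/mol, within the 0.9 kcal/mol allowed; the trimethylsilyl member stays the lower member, at B3LYP-D3(BJ)/def2-SVP and at B3LYP-D3(BJ)/def2-TZVP.

How often such an estimate holds was counted on some computed cases of the class; for further cases it may hold less often.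

With the geometries unchanged, a better level, ωB97M-V/def2-TZVP, gives reaction energies of -70.5 kcal/mol for the trimethylsilyl member and -69.0 kcal/mol for the 3-cyanophenyl member.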